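`C[N+:4](=[CH2:9])[CH2-:7].CC(C)[C:3]#[C:2]C`

Five atoms make up the ring in which the bonds change: C9, N4, C7, C3 and C2. Here is the reaction with those atoms labelled: `C[N+:4](=[CH2:9])[CH2-:7].CC(C)[C:3]#[C:2]C>>CC(C)[C:3]1=[C:2](C)[CH2:9][N:4](C)[CH2:7]1`. As drawn, from left to right, this step is a 1,3-dipolar cycloaddition of an azomethine ylide to an alkyne.

Take the left partner first. N4 carries a methyl group and a formal positive charge. It is joined to C9 by a double bond and to C7 by a single bond, and C7 carries the formal negative charge. So C9 and C7 are the two carbon ends of a three-atom unit, with N4 in the middle. The right partner is `C[C:2]#[C:3]C(C)C`: C3 and C2 are joined by a triple bond, C3 bears an isopropyl group and C2 bears a methyl group. In the product, `C[C:2]1=[C:3](C(C)C)[CH2:7][N:4](C)[CH2:9]1`, C9 is bonded to C2 and C7 is bonded to C3.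

Two bonds form, C9-C2 and C7-C3. C9-N4 drops to a single bond. The product has a ring of five atoms with a double bond between C3 and C2, and N4 still carries its methyl group. C9 and C7 are now methylene groups in that ring.

For the energies that come, unless something else is named, an energy here is an electronic energy at B3LYP-D3(BJ)/def2-SVP in the gas phase and a barrier is counted from the complex of the two partners. In the same way, charges are IAO charges and bond orders are Wiberg bond orders in the IAO basis.

Look at C9-C2 and C7-C3 in the stretch where they change. 25% into the stretch of the path in which the bonds change, the electronic energy at B3LYP-D3(BJ)/def2-SVP in the gas phase stands at 5.5 kcal/mol above the complex of the two partners; C9-C2 is 2.57 Å long (bond order 0.16), C7-C3 is 2.57 Å long (0.16).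

Where does the transition state lie on this stretch? 30% of the stretch of the path in which the bonds change lies before the transition state. How far have the bond changes come at that point? Judged by how far the bond changes have come at the transition state, 19% on average (under 40% early, over 60% late), the transition state is early; the per cent of the stretch says where it lies on the way, which is another measure. The climb to that saddle point comes out as a 5.7 kcal/mol barrier above the complex of the two partners, in electronic energy at B3LYP-D3(BJ)/def2-SVP in the gas phase. Beside it stands a 6.6 kcal/mol barrier above the complex of the two partners, in electronic energy at ωB97M-V/def2-TZVP//B3LYP-D3(BJ)/def2-SVP in the gas phase.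

Do C9-C2 and C7-C3 change one after the other, or in the same stretch of the path? Along the path C9-C2 and C7-C3 change together. And at the transition state, which of the two new bonds has come further? At the transition state, C7-C3 and C9-C2 are about equally far along. As for the step as a whole, the path runs in one stage.

Now look at C9-C2 and C7-C3 once more. 98% into the stretch of the path in which the bonds change, the electronic energy at B3LYP-D3(BJ)/def2-SVP in the gas phase stands at 58.3 kcal/mol below the complex of the two partners; C9-C2 is 1.60 Å long (bond order 0.96), C7-C3 is 1.62 Å long (0.95). The path goes on beyond the point at 98% of that stretch: the energy there is still 17.2 kcal/mol above the minimum at the product end of the path. The step has a reaction energy of -75.5 kcal/mol between the minima at the two ends of the path, in electronic energy at B3LYP-D3(BJ)/def2-SVP in the gas phase.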